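Which bonds have to be made and broken in `Fc1ccc([C:5]#[N+:7][S-:1])cc1.CS[CH:4]=[CH2:6]>>CS[C@H:4]1[C:5](c2ccc(F)cc2)=[N:7][S:1][CH2:6]1`? Two new bonds form, C5-C4 and S1-C6. As drawn, any two atoms bonded on the left are still bonded on the right. C4-C6 drops to a single bond, and C5-N7 drops to a double bond.

As drawn, from left to right, this step is a 1,3-dipolar cycloaddition of a nitrile sulfide to an alkene.

What do the two partners bring? In `Fc1ccc([C:5]#[N+:7][S-:1])cc1`, C5 carries the fluorophenyl ring and is triply bonded to N7, which bears S1. The formal charges are plus on N7 and minus on S1. In `[CH2:6]=[CH:4]SC`, C4 carries the methylthio group and is doubly bonded to the methylene end C6.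

What stands at the end? The product `CS[C@@H:4]1[CH2:6][S:1][N:7]=[C:5]1c1ccc(F)cc1` has a five-membered ring with one sulfur and one nitrogen in it, and its drawing shows no formal charges. The ring runs from C4 through C5, N7 and S1 to C6, and back to C4.

Where do the structures of the path come from? The saddle point and the minima on both sides were optimised at B3LYP-D3(BJ)/def2-SVP. Every other level named below is a single point on those structures. Three things stay open. How high is the barrier at each level, how much energy does the reaction release, and how far do these numbers differ from one level to the next?

What does the geometry's own level say? Barriers are counted from the separated molecules; unless something else is named they are given in electronic energy, in the gas phase, at B3LYP-D3(BJ)/def2-SVP. For this step the calculation arrives at a barrier of 5.7 kcal/mol in electronic energy above the separated molecules at B3LYP-D3(BJ)/def2-SVP in the gas phase. The reaction itself comes with a reaction energy of -44.6 kcal/mol in electronic energy between the separate, relaxed molecules of the two sides at B3LYP-D3(BJ)/def2-SVP in the gas phase.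

What does B3LYP/def2-SVP give for the same saddle point? Here the step has a barrier of 16.9 kcal/mol in electronic energy above the separated molecules at B3LYP/def2-SVP//B3LYP-D3(BJ)/def2-SVP in the gas phase. Beside it stands a reaction energy of -33.5 kcal/mol in electronic energy between the separate, relaxed molecules of the two sides at B3LYP/def2-SVP//B3LYP-D3(BJ)/def2-SVP in the gas phase. As for the shift, in electronic energy in the gas phase, the change from B3LYP-D3(BJ)/def2-SVP to B3LYP/def2-SVP//B3LYP-D3(BJ)/def2-SVP raises the barrier, counted from the separated molecules, by 11.2 kcal/mol.

What does another functional on the same basis set, PBE0-D3(BJ)/def2-SVP, assign to this step? The calculation yields a barrier of 5.2 kcal/mol in electronic energy above the separated molecules at PBE0-D3(BJ)/def2-SVP//B3LYP-D3(BJ)/def2-SVP in the gas phase. The two sides of the reaction are separated by a reaction energy of -53.4 kcal/mol in electronic energy between the separate, relaxed molecules of the two sides at PBE0-D3(BJ)/def2-SVP//B3LYP-D3(BJ)/def2-SVP in the gas phase. In electronic energy in the gas phase, the change from B3LYP-D3(BJ)/def2-SVP to PBE0-D3(BJ)/def2-SVP//B3LYP-D3(BJ)/def2-SVP moves the barrier, counted from the separated molecules, by 0.5 kcal/mol, which counts as about the same.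

And with that functional on a second basis set, PBE0-D3(BJ)/def2-TZVP? This single point comes to a barrier of 8.4 kcal/mol in electronic energy above the separated molecules at PBE0-D3(BJ)/def2-TZVP//B3LYP-D3(BJ)/def2-SVP in the gas phase. For the whole reaction there is a reaction energy of -50.4 kcal/mol in electronic energy between the separate, relaxed molecules of the two sides at PBE0-D3(BJ)/def2-TZVP//B3LYP-D3(BJ)/def2-SVP in the gas phase. Measured from the geometry's own level, in electronic energy in the gas phase, the change from B3LYP-D3(BJ)/def2-SVP to PBE0-D3(BJ)/def2-TZVP//B3LYP-D3(BJ)/def2-SVP raises the barrier, counted from the separated molecules, by 2.7 kcal/mol.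

What does the remaining name, ωB97X-D/6-311+G(d,p), with its own functional and its own basis set, say of this saddle point? Its answer is a barrier of 12.0 kcal/mol in electronic energy above the separated molecules at ωB97X-D/6-311+G(d,p)//B3LYP-D3(BJ)/def2-SVP in the gas phase. The reaction stands at a reaction energy of -48.0 kcal/mol in electronic energy between the separate, relaxed molecules of the two sides at ωB97X-D/6-311+G(d,p)//B3LYP-D3(BJ)/def2-SVP in the gas phase. In electronic energy in the gas phase, the change from B3LYP-D3(BJ)/def2-SVP to ωB97X-D/6-311+G(d,p)//B3LYP-D3(BJ)/def2-SVP raises the barrier, counted from the separated molecules, by 6.3 kcal/mol.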